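`C[S@:9](=O)[O:3][CH2:6][C:5](Br)=[CH2:1]`

What does "the barrier" of this step mean, given that one saddle point can be quoted as several correct numbers?

At the transition state the reacting atoms form a ring of five atoms, S9, O3, C6, C5 and C1, and the reaction runs `C[S@:9](=O)[O:3][CH2:6][C:5](Br)=[CH2:1]>>C[S@@:9](=O)([CH2:1][C:5](Br)=[CH2:6])=[O:3]`. As drawn, from left to right, this step is a [2,3] rearrangement of an allyl sulfinate to an allyl sulfone. In the reactant, S9 bears a methyl group and a doubly bonded oxygen, and its link to the carbon chain runs through O3 to C6. C6 is a methylene group attached to C5, C5 carries the bromine, and C1 is the methylene end of the double bond to C5. Reading across the arrow, the bond C1-S9 forms and C6-O3 breaks. C5-C6 rises to a double bond, C1-C5 drops to a single bond, and O3-S9 rises to a double bond. The bromine stays on C5 and the methyl group stays on S9. In the product, S9 holds two doubly bonded oxygens, the methyl group and C1.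

Three questions are open. How high does the saddle point lie over the reactant? From which point is that height counted? What becomes of the height when the same geometries are taken to other levels?

Energies are given in electronic energy at ωB97M-V/def2-TZVP//B3LYP-D3(BJ)/def2-SVP in the gas phase and a barrier is counted from the reactant at its lowest located minimum, unless something else is named. On that count, the step carries a barrier of 37.0 kcal/mol above the reactant at its lowest located minimum, in electronic energy at ωB97M-V/def2-TZVP//B3LYP-D3(BJ)/def2-SVP in the gas phase.

The start of the count comes next. The step begins from one molecule, so no pair of partners enters it. The minimum at the reactant end of the path is a starting point of its own. Counted from it, the step has a barrier of 37.4 kcal/mol above the minimum at the reactant end of the path, in electronic energy at ωB97M-V/def2-TZVP//B3LYP-D3(BJ)/def2-SVP in the gas phase.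

Now the levels, on unchanged geometries. With the saddle point and the minima on both sides kept as optimised at B3LYP-D3(BJ)/def2-SVP, the barrier in electronic energy above the reactant at its lowest located minimum in the gas phase comes to 37.3 kcal/mol at B3LYP-D3(BJ)/def2-SVP, 43.0 kcal/mol at ωB97X-D/def2-SVP, 36.0 kcal/mol at ωB97X-D/def2-TZVP and 37.0 kcal/mol at ωB97M-V/def2-TZVP.

Two of these numbers can also be set beside the level of the geometries. Set against B3LYP-D3(BJ)/def2-SVP, ωB97X-D/def2-SVP//B3LYP-D3(BJ)/def2-SVP raises the barrier, counted from the reactant at its lowest located minimum, by 5.7 kcal/mol; both barriers are in electronic energy in the gas phase. Set against B3LYP-D3(BJ)/def2-SVP, ωB97X-D/def2-TZVP//B3LYP-D3(BJ)/def2-SVP lowers the barrier, counted from the reactant at its lowest located minimum, by 1.3 kcal/mol; both barriers are in electronic energy in the gas phase.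

Where does the step lead? The step shows a reaction energy of 3.8 kcal/mol between the minima at the two ends of the path, in electronic energy at B3LYP-D3(BJ)/def2-SVP in the gas phase. It also shows a reaction energy of -10.3 kcal/mol between the minima at the two ends of the path, in electronic energy at ωB97M-V/def2-TZVP//B3LYP-D3(BJ)/def2-SVP in the gas phase.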